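The bonds to be made and broken are read from `C[C:4](=[CH2:7])[C:8](F)=[CH2:2].c1cc(C[CH:3]=[O:5])co1>>C[C:4]1=[C:8](F)[CH2:2][O:5][C@@H:3](Cc2ccoc2)[CH2:7]1`. C7-C3 forms between the methylene end C7 of the diene and the aldehyde carbon C3. C2-O5 forms between the other methylene end C2 and the aldehyde oxygen O5. C3-O5 drops to a single bond. C7-C4 drops to a single bond. C8-C2 drops to a single bond. C4-C8 rises to a double bond, with the methyl group staying on C4 and the fluorine on C8. The product holds a six-membered ring of C4, C8, C2, O5, C3 and C7, and the methylene group that carries the furan ring stands on C3.

The step drawn here, read from left to right, is a hetero-Diels-Alder reaction of a diene with a heterodienophile.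

At the saddle point the reacting atoms form a ring of six atoms, and the transition state is exo. That saddle point and the minima on both sides were optimised at B3LYP-D3(BJ)/def2-SVP; every other level here is a single point on those geometries. How high is the barrier at the geometry's own level? What does each other level give for it, and for the reaction energy?

The level is B3LYP-D3(BJ)/def2-SVP in the gas phase, the energies are given in electronic energy and a barrier is counted from the separated molecules, unless something else is named. For the geometry's own level the calculation finds a 21.2 kcal/mol barrier above the separated molecules, in electronic energy at B3LYP-D3(BJ)/def2-SVP in the gas phase. Across the whole step it finds a reaction energy of -27.1 kcal/mol between the separate, relaxed molecules of the two sides, in electronic energy at B3LYP-D3(BJ)/def2-SVP in the gas phase.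

The first single point keeps the basis set of that level. Here the calculation arrives at a 29.6 kcal/mol barrier above the separated molecules, in electronic energy at B3LYP/def2-SVP//B3LYP-D3(BJ)/def2-SVP in the gas phase. For the two sides of the step it arrives at a reaction energy of -20.6 kcal/mol between the separate, relaxed molecules of the two sides, in electronic energy at B3LYP/def2-SVP//B3LYP-D3(BJ)/def2-SVP in the gas phase. Set against B3LYP-D3(BJ)/def2-SVP, B3LYP/def2-SVP//B3LYP-D3(BJ)/def2-SVP raises the barrier, counted from the separated molecules, by 8.4 kcal/mol; both barriers are in electronic energy in the gas phase.

The next two levels use one functional with two basis sets. The first of the pair yields a 23.8 kcal/mol barrier above the separated molecules, in electronic energy at M06-2X/6-31G(d)//B3LYP-D3(BJ)/def2-SVP in the gas phase, and with it a reaction energy of -32.7 kcal/mol between the separate, relaxed molecules of the two sides, in electronic energy at M06-2X/6-31G(d)//B3LYP-D3(BJ)/def2-SVP in the gas phase. Set against B3LYP-D3(BJ)/def2-SVP, M06-2X/6-31G(d)//B3LYP-D3(BJ)/def2-SVP raises the barrier, counted from the separated molecules, by 2.6 kcal/mol; both barriers are in electronic energy in the gas phase. The second of the pair yields a 27.7 kcal/mol barrier above the separated molecules, in electronic energy at M06-2X/def2-TZVP//B3LYP-D3(BJ)/def2-SVP in the gas phase, and with it a reaction energy of -27.1 kcal/mol between the separate, relaxed molecules of the two sides, in electronic energy at M06-2X/def2-TZVP//B3LYP-D3(BJ)/def2-SVP in the gas phase. Set against B3LYP-D3(BJ)/def2-SVP, M06-2X/def2-TZVP//B3LYP-D3(BJ)/def2-SVP raises the barrier, counted from the separated molecules, by 6.5 kcal/mol; both barriers are in electronic energy in the gas phase.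

The level after them keeps that second basis set and takes another functional. Its single point comes to a 21.6 kcal/mol barrier above the separated molecules, in electronic energy at PBE0-D3(BJ)/def2-TZVP//B3LYP-D3(BJ)/def2-SVP in the gas phase, alongside a reaction energy of -30.3 kcal/mol between the separate, relaxed molecules of the two sides, in electronic energy at PBE0-D3(BJ)/def2-TZVP//B3LYP-D3(BJ)/def2-SVP in the gas phase. Set against B3LYP-D3(BJ)/def2-SVP, PBE0-D3(BJ)/def2-TZVP//B3LYP-D3(BJ)/def2-SVP moves the barrier, counted from the separated molecules, by 0.4 kcal/mol: the two values count as about the same; both barriers are in electronic energy in the gas phase.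

The last level returns to the basis set of the geometry's own level, with yet another functional. This single point comes to a 24.2 kcal/mol barrier above the separated molecules, in electronic energy at ωB97X-D/def2-SVP//B3LYP-D3(BJ)/def2-SVP in the gas phase, alongside a reaction energy of -32.7 kcal/mol between the separate, relaxed molecules of the two sides, in electronic energy at ωB97X-D/def2-SVP//B3LYP-D3(BJ)/def2-SVP in the gas phase. Set against B3LYP-D3(BJ)/def2-SVP, ωB97X-D/def2-SVP//B3LYP-D3(BJ)/def2-SVP raises the barrier, counted from the separated molecules, by 3.0 kcal/mol; both barriers are in electronic energy in the gas phase.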